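The bonds to make and break carry their atom labels in `C1CC1/[CH:8]=[CH:2]/[CH:3]=[CH2:5].C[N:4]=[O:6]>>C[N:4]1[CH2:5][CH:3]=[CH:2][C@@H:8](C2CC2)[O:6]1`. As drawn, from left to right, this step is a hetero-Diels-Alder reaction of a diene with a heterodienophile. Two bonds have to be made: C5-N4 and C8-O6. Four further bonds change in order alone. C5-C3 drops to a single bond, C2-C8 drops to a single bond, and N4-O6 drops to a single bond, while C3-C2 rises to a double bond.

The diene is `[CH2:5]=[CH:3]/[CH:2]=[CH:8]/C1CC1`, a chain of four carbons, C5, C3, C2 and C8, with double bonds at C5-C3 and C2-C8, joined through C3-C2. C5 is a bare methylene end with two hydrogens. C8 is the other end of the chain: it carries one hydrogen and a cyclopropyl group, and the double bond C2-C8 is drawn trans. The heterodienophile is `C[N:4]=[O:6]`, nitrosomethane: N4 carries a methyl group and is double-bonded to O6, and O6 carries nothing else. As drawn, the unsubstituted end of the diene, C5, bonds to nitrogen N4, and the end with the cyclopropyl group, C8, bonds to oxygen O6. At the transition state the reacting atoms form a ring of six atoms, and the shape is exo.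

The product `C[N:4]1[CH2:5][CH:3]=[CH:2][C@@H:8](C2CC2)[O:6]1` has a new six-membered ring made of C5, C3, C2, C8, O6 and N4, with its double bond at C3-C2. N4 bears its methyl group, and C8 is now a stereocentre bearing the cyclopropyl group, a hydrogen and O6.

Both barriers are electronic energies in the gas phase, counted from the separated molecules, on geometries from B3LYP-D3(BJ)/def2-SVP. This step's barrier reads 16.4 kcal/mol at B3LYP/def2-SVP and 9.5 kcal/mol at B3LYP-D3(BJ)/def2-SVP, a move by -6.9 kcal/mol. Eight of ten of the 638 steps of its class computed alike show a move between -8.9 kcal/mol and -6.0 kcal/mol, with a median of -7.2 kcal/mol: this step lies inside that span. A next step of this class computed alike: its barrier at B3LYP/def2-SVP plus the class's median, give or take 1.7 kcal/mol, is what to expect at B3LYP-D3(BJ)/def2-SVP: it held in eight of ten or more of these steps. On this step itself 16.4 kcal/mol with the median added gives 9.2 kcal/mol, 0.3 kcal/mol from the 9.5 kcal/mol at B3LYP-D3(BJ)/def2-SVP: within that allowance. On the same geometries the more reliable ωB97M-V/def2-TZVP gives this step a barrier of 19.9 kcal/mol.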